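The bonds that have to be broken in `O=[C:7]1[C@@H:2]2C[C@@H](c3ccc(Br)cc3)[C@@H:6]([CH:9]=[CH:1]2)[O:4]1>>O=[C:7]=[O:4].Brc1ccc([C@@H]2C[CH:2]=[CH:1][CH:9]=[CH:6]2)cc1` are C2-C7 and C6-O4, and the remaining changes are changes of bond order between atoms already bonded. As drawn, from left to right, this step is a retro-Diels-Alder loss of carbon dioxide from the bicyclic adduct of a 2-pyrone and an alkene.

The reactant is a bridged lactone in which three two-atom bridges join the bridgehead carbons C2 and C6, each of which bears one hydrogen. One bridge is the ester unit: the carbonyl carbon C7 is bonded to C2, and the ring oxygen O4 is bonded to C6. The second bridge is the double bond between C1 and C9, with C1 bonded to C2 and C9 bonded to C6. The third bridge is saturated: a methylene on C2, and on C6 a ring carbon that bears one hydrogen and a phenyl ring with bromine in the para position. Three six-membered rings can be traced through this skeleton.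

C2-C7 breaks and C6-O4 breaks. C2-C1 rises to a double bond, C9-C6 rises to a double bond, and C1-C9 drops to a single bond. O4-C7 rises to a double bond. The methylene, the aryl-bearing carbon and the bromophenyl group appear on the list of changing bonds nowhere. The products are carbon dioxide, in which C7 bears O4 and the former carbonyl oxygen by two double bonds, and a cyclohexadiene, in which C2 and C6 each bear a single hydrogen and a new double bond, with the two double bonds joined through C1-C9.

Both barriers count from the reactant at its lowest located minimum, at B3LYP-D3(BJ)/def2-SVP in the gas phase, with geometries and harmonic frequencies of that level; in this class one molecule passes through the saddle point. Added here is the change in zero-point energy, the energy that a molecule's vibrations keep even at absolute zero. 31.6 kcal/mol in electronic energy, 29.0 kcal/mol with zero-point energy: a correction of -2.6 kcal/mol. 59 reactions counted for the class: a median correction of -2.7 kcal/mol, four in five between -2.8 kcal/mol and -2.5 kcal/mol. Taking 2.7 kcal/mol off the electronic barrier of each of these reactions gave the one with zero-point energy to within 0.2 kcal/mol in at least four cases in five: the margin to keep. For this reaction the median correction gives 28.9 kcal/mol, the computed barrier 29.0 kcal/mol: a gap of 0.1 kcal/mol, inside the margin. With the geometries unchanged, a better level, ωB97M-V/def2-TZVP, gives this step an electronic barrier of 38.6 kcal/mol.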